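I start with what is drawn. Partner A is `[O-:3][N+:6]#[C:2]Br`, which bears C2, O3 and N6, and partner B is `C[C:8]1=[CH:7]CCC1=O`, which bears C7 and C8. In partner A the bromine sits on C2, and C2, N6 and O3 lie in a row, with a formal plus on N6 and a formal minus on O3. In partner B the alkene C7-C8 is part of a five-membered ring. C8 carries a methyl group and is joined to the carbonyl carbon. C7 carries one hydrogen and a ring methylene. The whole change is `Br[C:2]#[N+:6][O-:3].C[C:8]1=[CH:7]CCC1=O>>C[C@@:8]12C(=O)CC[C@@H:7]1[C:2](Br)=[N:6][O:3]2`.

What must happen? C2-C7 forms. O3-C8 forms. C2-N6 drops to a double bond, and C7-C8 drops to a single bond. Nothing breaks outright. The reacting atoms close a ring of five.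

Now the forecast made from the structures alone. The forecaster reasoned that the empty orbital of the enone would have its largest lobe on C7. It mistook C2 for the end of the dipole best able to donate, which in a nitrile oxide is the oxygen, and reasoned from this that the carbon-carbon contact should develop further. The forecaster thought that the methyl group and the carbonyl on C8 would keep the oxygen end at a greater distance. For the height of the barrier, the forecaster argued that the electronic cost should be low, and it expected the substituted alkene and the joining of two free molecules to add to the free energy.

I go to the saddle point. The optimised structure has lengths of 2.22 Å for C2-C7 and 2.48 Å for O3-C8 at the transition state. On the carbon end: the forecast of 2.15 Å for C2-C7 is 0.07 Å shorter than the calculated value and counts as a hit. The forecast of 2.45 Å for O3-C8 is 0.03 Å shorter than the calculated value and counts as a hit.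

How far has each bond come? A word on definitions: the bond orders are of Wiberg's kind, in the IAO basis and the charges are IAO charges, at B3LYP-D3(BJ)/def2-SVP. I find C2-C7 with a bond order of 0.28 at the transition state and O3-C8 with a bond order of 0.15. The blind forecast that C2-C7 would be further along than O3-C8 at the transition state has the numbers leaning in its favour: they put C2-C7 ahead, though not by enough on every measure for a firm call. Looking along the whole path, along the path O3-C8 lags behind C2-C7, and the path runs in one stage. As for where the saddle point lies, this is an early transition state.

What does it cost to bend each partner into shape? In the calculation, the electronic distortion energy of partner B at B3LYP-D3(BJ)/def2-SVP in the gas phase, 4.5 kcal/mol, is smaller than that of partner A, 14.1 kcal/mol.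

Now the energies, and the convention for them: what follows is free energy (harmonic, 1 M) at ωB97M-V/def2-TZVP on geometries from B3LYP-D3(BJ)/def2-SVP in the gas phase wherever nothing else is named, with each barrier counted from the separated molecules. The climb comes out as a 21.9 kcal/mol barrier in free energy (harmonic, 1 M) above the separated molecules at ωB97M-V/def2-TZVP//B3LYP-D3(BJ)/def2-SVP in the gas phase. The step ends with a reaction energy in free energy (harmonic, 1 M) between the separate, relaxed molecules of the two sides at ωB97M-V/def2-TZVP//B3LYP-D3(BJ)/def2-SVP in the gas phase that comes to -37.0 kcal/mol. Regarding the height, the blind forecast of 24.0 kcal/mol for the barrier in free energy (harmonic, 1 M) above the separated molecules at ωB97M-V/def2-TZVP//B3LYP-D3(BJ)/def2-SVP in the gas phase lies 2.1 kcal/mol over the calculated value.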